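In `C1C[C@]2(CO)C[C@@H]([C@H](c3c[c:1]c(c(c3)Cl)OC[CH:4]=[CH2:5])OC2)C=1C>>O1[C@H]([C@H]2C(C)=CC[C@@](C2)(CO)C1)c1c[c:1]2[C@H:4](COc2c(Cl)c1)[CH2:5]`, one bond has to be made, C4-C1, and none is drawn as breaking. C5-C4 turns into a single bond. The step is an attack of an aryl radical on an allyl group that makes a five-membered ring.

The reactant carries its radical centre at C1, an aryl carbon with no substituent, next to the ring carbon that bears the allyl oxygen. The other neighbour of that oxygen-bearing carbon holds the chlorine. The ring carbon opposite it carries the bicyclic ether, whose ring alkene and hydroxymethyl group are drawn unchanged on both sides. C4 is the inner alkene carbon, joined to the oxygen through one methylene group, and C5 is the terminal methylene. The new bond ties C1 through C4, the methylene group, the oxygen and the neighbouring aromatic carbon into a ring, and the product has its radical centre at C5, outside that ring.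

How long is the forming bond at the transition state, and what has become of the alkene bond there? For the alkene bond of the reactant, the computation gives a C5-C4 separation of 1.32 Å at the start of the path. The saddle point of the computation yields C4-C1 measuring 2.32 Å at the saddle point, beside C5-C4 measuring 1.34 Å at the saddle. The new ring then holds a C4-C1 distance of 1.52 Å at the end of the path, beside C5-C4 of length 1.48 Å at the product end.

What is the barrier, and where does the step finish? The origin of both energies and geometries is OrbMol v2, which is a neural network potential. In what follows, the scale is gas-phase electronic energy, from the reactant-side minimum. The closure has a barrier that comes to 2.7 kcal/mol. For the whole step, the computation yields a -34.2 kcal/mol reaction energy from the first minimum to the last. One initial conformer stands behind the barrier. The potential imitates ωB97M-V with def2-TZVPD.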